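Student: How does this azide join the alkene, and how high is the barrier on the way?

Tutor: Let us start with the ring of five reacting atoms, and with the reaction as drawn: `COC(=O)[N:9]=[N+:8]=[N-:5].COC(=O)O[CH:2]=[CH2:7]>>COC(=O)O[C@H:2]1[N:5]=[N:8][N:9](C(=O)OC)[CH2:7]1`. The ring holds N9, N8 and N5 of the azide and C2 and C7 of the alkene. On the azide, N9 carries the methoxycarbonyl group, N8 bears the formal positive charge and N5 the formal negative charge. On the alkene, C2 carries the oxygen of the carbonate group, and C7 is the methylene end.

Now read the two sides against each other. Two bonds form: N9-C7 and N5-C2. The two ends of the azide close onto the two carbons of the alkene, and N8 stays between N9 and N5. C7-C2 drops to a single bond. N9-N8 drops to a single bond as well. The drawn product is a ring of five atoms, C2, N5, N8, N9 and C7, with a double bond between N5 and N8. In it, C2 carries a hydrogen, the carbonate oxygen and N5, while C7 holds two hydrogens, N9 and C2. As drawn, from left to right, this step is a 1,3-dipolar cycloaddition of an azide to an alkene.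

Two conventions come in before we walk the path. Charges are IAO charges and bond orders are Wiberg bond orders in the IAO basis. Unless something else is named, an energy here is an electronic energy at B3LYP-D3(BJ)/def2-SVP in the gas phase and a barrier is counted from the complex of the two partners. The path runs in one stage.

Look at the distance from N9 to C7 and from N5 to C2: at 25% of the stretch of the path in which the bonds change, the electronic energy at B3LYP-D3(BJ)/def2-SVP in the gas phase is 20.2 kcal/mol above the complex of the two partners, with N9-C7 at 2.28 Å (bond order 0.16), N5-C2 at 2.38 Å (0.15).

Where on the path does the transition state lie? The transition state comes at 44% of the stretch of the path in which the bonds change.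

How high does it stand? The calculation finds a barrier that comes to 23.5 kcal/mol in electronic energy above the complex of the two partners at B3LYP-D3(BJ)/def2-SVP in the gas phase. Beside it stands a barrier that comes to 27.3 kcal/mol in electronic energy above the complex of the two partners at ωB97M-V/def2-TZVP//B3LYP-D3(BJ)/def2-SVP in the gas phase.

How far have the two forming bonds come there? Early or late is judged here by the bond orders: on average the two forming bonds have come 35% of their way at the transition state (early under 40%, late over 60%), which makes it early; the place on the way, in per cent of the stretch, is a second measure.

Do N9-C7 and N5-C2 change together or one after the other? Along the path N9-C7 and N5-C2 change together.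

Return to the same atoms, N9 with C7 and N5 with C2, for a second look along the path: at 77% of the stretch of the path in which the bonds change, the electronic energy at B3LYP-D3(BJ)/def2-SVP in the gas phase is 7.7 kcal/mol above the complex of the two partners, with N9-C7 at 1.76 Å (bond order 0.77), N5-C2 at 1.82 Å (0.74).

From the point at 77% of that stretch the energy has 27.4 kcal/mol yet to fall to the minimum at the product end of the path. The step has a reaction energy that comes to -19.7 kcal/mol in electronic energy between the minima at the two ends of the path at B3LYP-D3(BJ)/def2-SVP in the gas phase.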